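How high is the barrier for `C/[N:8]=[C:6](\C)[O:2][C:3](=O)c1ccccc1Cl>>C[N:8]([C:6](C)=[O:2])[C:3](=O)c1ccccc1Cl`, and what does its transition state look like?

The forecaster pictured N8 attacking C3 and O2 letting go of that same carbon. Let us read the drawing slowly. In the reactant, N8 carries a methyl group and is double-bonded to C6. C6 carries a second methyl group and O2, and O2 is bonded to C3, the carbonyl carbon that bears the chlorinated ring. On the way to the product, N8-C3 forms and O2-C3 breaks, while C6-O2 rises to a double bond and C6-N8 drops to a single bond.

As drawn, from left to right, this step is a Mumm rearrangement.

The forecaster reasoned that N8, C6, O2 and C3 would form a cyclic arrangement with a poor angle of approach for the nitrogen lone pair. It judged the shift to be strongly downhill. It expected the barrier to stand above that of an unconstrained addition of an amine to an ester. The methyl groups were thought to keep N8 reasonably nucleophilic and to block little. The ortho chlorine was thought to hinder approach slightly and to make C3 somewhat more electrophilic, and these effects were expected to cancel roughly. The forecaster concluded that the cyclic geometry would govern the height of the barrier. The forecaster expected N8-C3 and O2-C3 both to be stretched at the transition state, with N8-C3 slightly longer. It reasoned that nitrogen would be the better nucleophile and that the product would be much more stable. It expected a central transition state.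

Now we can turn to the calculation, starting with one convention: barriers are counted from the reactant at its lowest located minimum; unless something else is named they are given in free energy (harmonic, 1 atm), in the gas phase, at ωB97M-V/def2-TZVP//B3LYP-D3(BJ)/def2-SVP. In the calculation, the barrier in free energy (harmonic, 1 atm) above the reactant at its lowest located minimum in the gas phase, always with the saddle point and the minima on both sides as optimised at B3LYP-D3(BJ)/def2-SVP, comes to 17.4 kcal/mol at B3LYP-D3(BJ)/def2-SVP, 17.6 kcal/mol at B3LYP-D3(BJ)/def2-TZVP, 18.3 kcal/mol at ωB97X-D/def2-SVP, 18.5 kcal/mol at ωB97X-D/def2-TZVP and 18.4 kcal/mol at ωB97M-V/def2-TZVP. On the height of the climb, the blind forecast of 28.0 kcal/mol for the barrier in free energy (harmonic, 1 atm) above the reactant at its lowest located minimum at ωB97M-V/def2-TZVP//B3LYP-D3(BJ)/def2-SVP in the gas phase was 9.6 kcal/mol too high. The two ends of the step are separated by a reaction energy of -16.8 kcal/mol in free energy (harmonic, 1 atm) between the separate, relaxed molecules of the two sides at ωB97M-V/def2-TZVP//B3LYP-D3(BJ)/def2-SVP in the gas phase.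

What about a surrounding solvent? Going from the gas phase to the SMD (solvation model based on density) continuum model of acetonitrile at B3LYP-D3(BJ)/def2-SVP, in electronic energy, lowers the barrier, counted from the reactant at its lowest located minimum, by 1.7 kcal/mol. Likewise, going from the gas phase to the SMD (solvation model based on density) continuum model of toluene at B3LYP-D3(BJ)/def2-SVP, in electronic energy, lowers the barrier, counted from the reactant at its lowest located minimum, by 1.6 kcal/mol.

Next, the saddle point itself, which has a single imaginary frequency of 346i cm-1. Of the stretching of the two forming and breaking bonds in the imaginary mode, N8-C3 makes up 46%, and of the stretching of the two forming and breaking bonds in the imaginary mode, O2-C3 makes up 54%.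

Take the bond that forms. The transition state has an N8-C3 distance of 1.86 Å at the transition state, and the path finishes with an N8-C3 distance of 1.41 Å at the product end of the path. The blind forecast of 1.95 Å for N8-C3 at the transition state was 0.09 Å too long, which counts as a hit.

Now take the bond that breaks. The path starts with an O2-C3 distance of 1.39 Å at the reactant end of the path and reaches an O2-C3 distance of 1.73 Å at the transition state. The forecast of 1.88 Å for O2-C3 was 0.15 Å too long, which counts as a hit.

Lengths are one measure, and bond orders and charges are another. Charges are IAO charges and bond orders are Wiberg bond orders in the IAO basis, at B3LYP-D3(BJ)/def2-SVP. The charges on the reacting atoms start with -0.32 e on N8 at the reactant end of the path, -0.35 e on O2 and 0.53 e on C3. The optimised structure of the transition state carries -0.25 e on N8 at the transition state, -0.44 e on O2 and 0.49 e on C3.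

The same structure has N8-C3 with a bond order of 0.44 and O2-C3 with a bond order of 0.51. Around C6 it has C6-O2 with a bond order of 1.26 and C6-N8 with a bond order of 1.57. N8-C3 has covered 40% of the way to its product bond order, and O2-C3 has covered 47% of the way to its product bond order. The two forming and breaking bonds have made 43% of their change in bond order on average. As for the look of the saddle point, the blind forecast that the transition state would be central holds: the transition state is central.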